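Bonds to track in `c1cc[c:1]([O:4][C:9](C2OCCO2)=[S:2])cc1>>c1cc[c:1]([S:2][C:9](C2OCCO2)=[O:4])cc1`: C1-S2 and C1-O4.

The step drawn here, read from left to right, is a 1,3 shift of an aryl group from oxygen to sulfur in O-aryl thiono compounds.

Left side first. The reactant `[S:2]=[C:9]([O:4][c:1]1ccccc1)C1OCCO1` is a thiono ester: O4 is the link between C9 and the phenyl ring, which it holds through ring carbon C1, and S2 is the terminal atom, double-bonded to C9. Right side: the product `[O:4]=[C:9]([S:2][c:1]1ccccc1)C1OCCO1` is a thioester, and the two heteroatoms have traded roles. S2 is the link between C9 and C1, and O4 is the terminal atom. The two molecules are neutral isomers, with no formal charge on either side. Now the bookkeeping, worth keeping straight: C1-S2 is the new bond and C1-O4 breaks. O4-C9 rises to a double bond and C9-S2 drops to a single bond. At C1, the neighbours within the ring are two aromatic carbons, each bearing one hydrogen. The phenyl ring has no other substituent. C9 has one further partner, a carbon of a dioxolane ring. That ring has five members, two oxygens and three carbons. Its attachment carbon stands between the two ring oxygens and bears one hydrogen.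

All energies are electronic energies in the gas phase; both levels are run on one set of geometries, from B3LYP-D3(BJ)/def2-SVP; reaction energies are differences between the reactant and the product, each at its lowest located minimum.

From B3LYP-D3(BJ)/def2-SVP to B3LYP-D3(BJ)/def2-TZVP this step's reaction energy goes from -10.9 kcal/mol to -13.2 kcal/mol: the reaction energy shifts by -2.3 kcal/mol.

In this class, with 253 steps counted, the median shift is -2.4 kcal/mol, with eight of ten between -2.9 kcal/mol and -2.2 kcal/mol; among those counted, this step lies inside that span.

On a further step of the class, the class's rule gives that step's reaction energy at B3LYP-D3(BJ)/def2-TZVP as the one at B3LYP-D3(BJ)/def2-SVP less 2.4 kcal/mol, give or take 0.5 kcal/mol, as far as that span reaches from the median; such a margin covers the move from one level to the other and says nothing of the error left at the second.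

On this step: -10.9 kcal/mol less 2.4 kcal/mol gives -13.3 kcal/mol; at B3LYP-D3(BJ)/def2-TZVP the calculation gives -13.2 kcal/mol; the difference, 0.1 kcal/mol, is inside the margin; taken over unchanged, the value at B3LYP-D3(BJ)/def2-SVP would lie 2.3 kcal/mol from the one at B3LYP-D3(BJ)/def2-TZVP.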